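How does a cyano group get from a nitrogen to a carbon two atoms away when only four atoms take part? Let us draw it. The reactant is `N#[C:1][NH:8]/[C:5](N)=[CH:2]/N` and the product is `[H]/[N:8]=[C:5](/N)[CH:2](N)[C:1]#N`.

We read the reactant off the board. C1 is the carbon of the cyano group, and it hangs on N8, which also carries a hydrogen. N8 is bonded to C5. C5 bears an amino group and is double-bonded to C2, and C2 has a hydrogen and an amino group of its own. In the product C1 is bonded to C2, and N8 keeps its hydrogen as an imine nitrogen.

So the bookkeeping is short. N8-C1 breaks. C2-C1 forms. C2-C5 drops to a single bond. C5-N8 rises to a double bond. The reacting atoms C1, N8, C5 and C2 form a ring of four atoms at the transition state, with the cyano carbon held between the nitrogen and the carbon.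

That leaves open questions. How close is C1 to each of its two partners at the saddle point? Which of the two bonds to C1 has changed by the greater share? Does the backbone from C2 over C5 to N8 look like the enamine or like the amidine?

The distances come at once, and the calculation gives 1.50 Å for N8-C1 and 1.88 Å for C2-C1 at the transition state.

For how much bonding these distances carry we need a definition: charges are IAO charges and bond orders are Wiberg bond orders in the IAO basis, at B3LYP-D3(BJ)/def2-SVP on the data set's geometries. With that, the calculation gives N8-C1 with a bond order of 0.85 at the transition state and C2-C1 with a bond order of 0.52. On how far each has come: N8-C1 has made 24% of its change in bond order, and C2-C1 has made 50% of its change in bond order. Set side by side, at the transition state, N8-C1 is less advanced than C2-C1. For the pair, on average the two forming and breaking bonds stand at 37% of their change in bond order at the transition state, and the saddle point is early.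

Now the backbone, where the calculation gives C2-C5 with a bond order of 1.11 at the transition state and C5-N8 with a bond order of 1.36.

Where does the charge sit in the four-membered ring? The calculation finds C1 with a charge of 0.12 e, C2 with a charge of -0.17 e and N8 with a charge of -0.30 e.

What remains is the energy, and for that we fix our conventions: the level is B3LYP-D3/TZVP in the gas phase and the energies are given in electronic energy, unless something else is named; a barrier is counted from the reactant as the data set optimised it on its own. Bond orders and charges are ours, at B3LYP-D3(BJ)/def2-SVP on the geometries of the RGD1 data set; the energies are that set's own, at B3LYP-D3/TZVP; the set assigned the saddle point to this reaction with a trained classifier, and it reports no path followed from it at a DFT level. The data set lists this step in the opposite direction: the side told here as the reactant is the one that it lists as the product, and the barrier told here is counted from the data set's own energies of the saddle point and of that side.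

How high is the climb to this four-membered ring? The calculation gives a barrier in electronic energy at B3LYP-D3/TZVP in the gas phase (above the reactant as the data set optimised it on its own) that comes to 46.3 kcal/mol. How do the two sides compare? The calculation gives a -12.3 kcal/mol reaction energy in electronic energy at B3LYP-D3/TZVP in the gas phase (between the molecules of the two sides, each as the data set optimised it on its own). And for the way back, from the product, the calculation gives a reverse barrier in electronic energy at B3LYP-D3/TZVP in the gas phase (above the product as the data set optimised it on its own) that comes to 58.6 kcal/mol.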